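Of the two bonds that must join these partners, which one gets going first, and what does the whole step cost? The step as drawn is `CC(C)/[CH:9]=[S+:8]/[O-:6].c1ccc(C[C:1]#[CH:2])nc1>>CC(C)[C@H:9]1[S:8][O:6][C:1](Cc2ccccn2)=[CH:2]1`.

The step drawn here, read from left to right, is a 1,3-dipolar cycloaddition of a sulfine (a thiocarbonyl oxide) to an alkyne.

Partner A is `CC(C)/[CH:9]=[S+:8]/[O-:6]`, which bears O6, S8 and C9, and partner B is `[CH:2]#[C:1]Cc1ccccn1`, which bears C1 and C2.

Start with the drawing. Two bonds form, C9-C2 and O6-C1, and C9, S8, O6, C1 and C2 end up in a ring of five atoms. C9-S8 drops to a single bond. C2-C1 is a triple bond on the left and a double bond on the right. The two carbons of the alkyne differ: C2 carries a hydrogen, while C1 carries the methylene link to the pyridine ring. C9 carries a hydrogen and the isopropyl group. Does that leave the carbon-carbon bond or the carbon-oxygen bond in front at the saddle point, and by how much?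

Lengths are the place to begin. The optimised saddle point has C9-C2 at 2.11 Å and O6-C1 at 2.37 Å at the transition state. The finished ring has C9-C2 at 1.51 Å at the product end of the path and O6-C1 at 1.37 Å.

Lengths alone give no measure of progress, so a scale is needed: by bond order is meant the Wiberg bond order in the IAO basis, by charge the IAO charge, at B3LYP-D3(BJ)/def2-SVP. On that scale, C9-C2 stands at 38% of its change in bond order at the transition state, and O6-C1 stands at 21% of its change in bond order. Along the path O6-C1 lags behind C9-C2.

What of the bonds already present? The same structure has a bond order of 1.32 for C9-S8 at the transition state, a bond order of 2.48 for C2-C1 and a bond order of 1.15 for S8-O6.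

Does the path pause anywhere between its two ends? In the calculation, along the path the bonds change in one stage. And where on that path does the saddle point lie? Here the transition state is early.

Which pairing of frontier orbitals is the closer one? The gap from the HOMO of partner B to the LUMO of partner A at B3LYP-D3(BJ)/def2-SVP, 5.1 eV, is smaller than the gap from the HOMO of partner A to the LUMO of partner B at B3LYP-D3(BJ)/def2-SVP, 5.7 eV.

Now the cost, and its terms need stating: barriers are counted from the complex of the two partners; unless something else is named they are given in free energy (low modes after Grimme, 1 atm), in the gas phase, at ωB97M-V/def2-TZVP//B3LYP-D3(BJ)/def2-SVP. The calculation gives a barrier of 26.0 kcal/mol in free energy (low modes after Grimme, 1 atm) above the complex of the two partners at ωB97M-V/def2-TZVP//B3LYP-D3(BJ)/def2-SVP in the gas phase.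

What does bending each partner into shape demand? The electronic distortion energy of partner B at B3LYP-D3(BJ)/def2-SVP in the gas phase, 10.4 kcal/mol, is smaller than that of partner A, 13.4 kcal/mol. What do the partners get back from each other? The 13.4 kcal/mol of electronic energy to distort partner A, the 10.4 kcal/mol of electronic energy to distort partner B and the electronic interaction energy of -15.6 kcal/mol between them add up to the barrier of 8.2 kcal/mol in electronic energy above the separated molecules at B3LYP-D3(BJ)/def2-SVP in the gas phase.

Where does the step end? The path closes with a -45.5 kcal/mol reaction energy in free energy (low modes after Grimme, 1 atm) between the minima at the two ends of the path at ωB97M-V/def2-TZVP//B3LYP-D3(BJ)/def2-SVP in the gas phase.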